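`[Rh+2:3]<-1<-2<-3<-4(<-[n:2]5n(c6-c(c(=O)n(c(=O)n6)C)nc5-c5occ[cH:1]5)CC)(<-[cH]5[cH]1[cH-]2[cH]4[cH]53)[O:5]C(=[O:4])C`

A: Our organic partner is a furan carrying a fused triazine and pyrimidinedione frame, held on rhodium through the ring nitrogen N2, and the step reads `[Rh+2:3]<-1<-2<-3<-4(<-[n:2]5n(c6-c(c(=O)n(c(=O)n6)C)nc5-c5occ[cH:1]5)CC)(<-[cH]5[cH]1[cH-]2[cH]4[cH]53)[O:5]C(=[O:4])C>>[Rh+2:3]<-1<-2<-3<-4<-5([c:1]6ccoc6-c6[n:2]1n(CC)c1nc(n(C)c(=O)c-1n6)=O)(<-[cH]1[cH]2[cH]5[cH-]3[cH]14)<-[O:5]=C([OH:4])C`.

B: A neural network potential named OrbMol v2 gave the energies and structures.

A: Look at the frame first. An ethyl group sits on the ring nitrogen beside N2, a methyl group sits on the nitrogen between the two carbonyls, and the furan hangs from the triazine carbon bonded to N2.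

B: What else sits on the metal?

A: The ligands on Rh3 at the start include cyclopentadienyl and acetate. The acetate holds Rh3 through O5, and O4 stands free.

B: And the chelate that an acetate can form?

A: Opening the carboxylate chelate comes before this step and is not in the barrier.

B: Which atoms take part?

A: As drawn, Rh3-C1 and H1-O4 form, and C1-H1 breaks. C1 is the furan carbon beside the carbon that carries the triazine, and H1 sits on it at the start. In kind, the step is a metalation of an aromatic carbon by rhodium, with the proton passed to a bound carboxylate. In the final form Rh3, N2, C1 and the carbons between them close a ring, and acetic acid stays on rhodium through O5.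

B: Where is C1 before anything happens?

A: At the start C1 touches Rh3, although the drawing gives no bond. In the starting form Rh3-C1 is 2.46 Å, at the top of the barrier 2.16 Å, in the final form 2.01 Å.

B: How far has the proton travelled at the saddle?

A: In the starting form C1-H1 is 1.08 Å, at the top of the barrier 1.29 Å. At the top of the barrier H1-O4 is 1.34 Å, in the final form 0.98 Å.

B: Does it travel in line between C1 and O4?

A: The angle C1-H1-O4 is 174° at the top of the barrier.

B: What do the ligands already on rhodium do meanwhile?

A: Rh3-N2 runs from 2.15 Å through 2.17 Å at the top of the barrier to 2.20 Å. Rh3-O5 moves from 2.03 Å through 2.06 Å at the top of the barrier to 2.13 Å.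

B: And the angles at the metal?

A: The angle N2-Rh3-C1 is 79° at the top of the barrier and 78° in the final form. The angle O5-Rh3-C1 measures 97° at the top of the barrier.

B: Where do the energies come from?

A: OrbMol v2 approximates ωB97M-V/def2-TZVPD; a small network trained at that level on similar steps corrected the electronic energies.

B: What do they leave out?

A: The electronic energies include no zero-point energy, while a hydrogen moves in this step. The system is a singly charged cation, computed without a counterion.

B: Then give me the profile, and begin with its terms.

A: Gas-phase electronic energy is meant, measured from the starting form. The step crosses a saddle point 9.3 kcal/mol above the start. The barrier belongs to one initial conformer. Counted from the start, the final form is 7.7 kcal/mol lower. The final form faces a barrier that comes to 17.0 kcal/mol for the way back.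

B: What about the rest of the cycle?

A: Only this one step of the cycle was calculated.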